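`[Pd+:2]<-1<-2([c:5]3c(ccc(c3Cl)C(=O)C(=C)CC)OCc3nc(C)no3)(<-[P:6](C)(CCC[P:3]2(C)C)C)<-[CH2:4]=[CH:1]1C(OC)=O`

A: Chlorine and an ether oxygen flank the aryl carbon C5 on Pd2, and a methyl ester sits on C1 of the alkene C1-C4: `[Pd+:2]<-1<-2([c:5]3c(ccc(c3Cl)C(=O)C(=C)CC)OCc3nc(C)no3)(<-[P:6](C)(CCC[P:3]2(C)C)C)<-[CH2:4]=[CH:1]1C(OC)=O>>[Pd+:2]<-1<-2([C@@H:1](C(OC)=O)[CH2:4][c:5]31c(Cl)c(C(=O)C(=C)CC)ccc3OCc1nc(C)no1)<-[P:6](C)(CCC[P:3]2(C)C)C`

B: The ether oxygen carries a methylene joined to a methyl-bearing oxadiazole ring, and a ketone sits on the ring carbon beside the chlorine-bearing one. Arrows in the drawing mark atoms through which ligands lend electrons to the metal, and arrows from neighbouring carbons stand for one side-on hold. The ligands on Pd2 at the start include bis(dimethylphosphino)propane.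

A: And the charge?

B: The system is a singly charged cation, taken without a counterion.

A: What happens here?

B: As drawn, the step is an insertion of an alkene into a bond between cationic palladium and an aryl carbon. In the drawing C5-C4 forms while Pd2-C4 breaks, Pd2-C5 loosens, C1-C4 drops from a double to a single bond and Pd2-C1 becomes a full single bond.

A: Which method ran it?

B: A neural network potential named OrbMol v2 produced the geometries and energies.

A: How do the ligands stand around Pd2?

B: At the start C5 stands across Pd2 from P6, at the end C1 from P3, and no rearranged form was examined. At the start the alkene already lies in the plane of the other ligands, and the cost of turning it from an upright form is not counted. Only this step of the cycle was calculated. At the end C5 still fills a site on Pd2, and the drawing gives this looser hold as an arrow.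

A: What did the forecast say?

B: The forecaster saw the drawing, the kind of step, the method and a note on the starting form, but no number. The forecaster pictured a square planar metal held by a chelating diphosphine with a fairly wide bite, its cis sites somewhat compressed. With chlorine and the ether oxygen on either side of C5, the aryl ring seemed to stand roughly perpendicular to the coordination plane, which let C5 reach C4 through its ring pi cloud. The forecaster judged that the alkene already in the plane was a reason for a lower barrier. It reasoned that the cationic metal and the electron-poor acrylate both pushed the aryl group toward the unsubstituted end, C4, leaving the metal on C1 beside the ester. Crowding looked moderate, with small methyl groups on phosphorus and only a methylene at C4, and the barrier was judged moderate too. At the transition state the forecaster pictured a fairly early to middling approach of C5 to C4, with the metal only slightly stretched from C5, which kept its contact. The forecaster reasoned that the step traded a pi bond for a sigma carbon-carbon bond, and that a strained arene contact and a weak alkyl bond beside the ester limited how far downhill it went.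

A: What did the calculation find for the bonds?

B: At the top of the barrier C5-C4 is 2.02 Å; it is 2.61 Å in the starting form and 1.52 Å in the final form. On C5-C4 at the transition state the forecaster named 2.05 Å, which is 0.03 Å too long. Pd2-C5 is 2.06 Å in the starting form and 2.13 Å at the top of the barrier. The forecast of 2.12 Å for Pd2-C5 at the saddle point turned out 0.01 Å too short. Pd2-C4 measures 2.40 Å at the top of the barrier, against 2.39 Å in the starting form and 2.73 Å in the final form. C1-C4 reads 1.42 Å at the top of the barrier, against 1.36 Å in the starting form and 1.53 Å in the final form. Pd2-C1 is 2.15 Å at the top of the barrier and 2.09 Å in the final form.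

A: And the phosphorus atoms?

B: In the starting form Pd2-P6 is 2.39 Å, at the top of the barrier 2.31 Å, in the final form 2.25 Å. Pd2-P3 is 2.27 Å in the starting form, 2.30 Å at the top of the barrier and 2.38 Å in the final form.

A: What about the energies?

B: OrbMol v2 was fitted to ωB97M-V/def2-TZVPD, and a small network trained at that level on similar steps corrected the electronic energies.

A: Where do they start?

B: Numbers mean gas-phase electronic energy, measured from the starting form. The step crosses a barrier that comes to 6.9 kcal/mol. The path began from a single starting conformer. On the barrier the forecaster offered 13.0 kcal/mol, which is 6.1 kcal/mol too high. The step ends 11.7 kcal/mol below its start. The final form sits behind a return barrier of 18.6 kcal/mol. The guess for end minus start, -15.0 kcal/mol, was 3.3 kcal/mol too low.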